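`CC(=O)[N-:2]/[N+:3](C)=[N:8]/C(F)(F)F.C[C:5]#[CH:9]`

Five atoms make up the ring at the saddle point, N2, N3, N8, C9 and C5, and the step they belong to is drawn as `CC(=O)[N-:2]/[N+:3](C)=[N:8]/C(F)(F)F.C[C:5]#[CH:9]>>CC(=O)[N:2]1[N:3](C)[N:8](C(F)(F)F)[CH:9]=[C:5]1C`.

As drawn, from left to right, this step is a 1,3-dipolar cycloaddition of an azimine to an alkyne.

Note to self: go through the azimine `CC(=O)[N-:2]/[N+:3](C)=[N:8]/C(F)(F)F` atom by atom. It is an open chain of three nitrogens, N2, N3 and N8. N2 carries the formal negative charge and an acetyl group, so the atom bonded to it outside the chain is a carbonyl carbon. N3, the middle nitrogen, carries the formal positive charge and a methyl group. N8 is joined to N3 by the drawn double bond and bears a trifluoromethyl group, so the carbon attached to it holds three fluorines.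

The partner `C[C:5]#[CH:9]` is propyne. C5 and C9 share the triple bond, C5 bears a methyl group and C9 bears a hydrogen. The two ends of the alkyne differ, the two ends of the nitrogen chain differ as well, and the drawing pairs them in one definite way. N8, the trifluoromethyl end, meets C9, the hydrogen end. N2, the acetyl end, meets C5, the methyl end.

Now bond by bond. N8-C9 forms, a new bond between nitrogen and carbon. N2-C5 forms as well, and this new bond closes the ring. N8-N3 drops to a single bond. C9-C5 drops to a double bond. N2-N3 is drawn single on both sides of the arrow. Nothing is drawn as breaking, and the two formal charges on N2 and N3 are gone from the drawing on the right, which is neutral.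

The product is `CC(=O)[N:2]1[N:3](C)[N:8](C(F)(F)F)[CH:9]=[C:5]1C`, a five-membered ring of three nitrogens in a row and two carbons. Every group stays on its atom: the acetyl group on N2, the methyl group on N3, the trifluoromethyl group on N8, the hydrogen on C9 and the methyl group on C5. The one double bond of the ring is C9-C5.

How far a bond has come means the share that it has made of its change in Wiberg bond order between the path's two ends; energies are electronic, at B3LYP-D3(BJ)/def2-SVP, in the gas phase, counted from the complex of the two partners. The barrier comes to 15.7 kcal/mol, the reaction energy to -59.2 kcal/mol. The saddle point in numbers: N8-C9 2.12 Å (bond order 0.34) and N2-C5 2.24 Å (bond order 0.28). The 158 steps of its class, computed alike, have a median of 30% for how far the two forming bonds have come at the saddle point, and eight of ten lie between 28% and 32%; here it is 31% on the mean: this step lies at the upper edge of that span, within a point of its end. Of these steps the half with a reaction energy of -51.5 kcal/mol or under has its saddle points at a median of 29%, the other half at 30%: within a point of each other: in this class the two halves do not part; this step is of the more downhill half. Three classes, computed alike and ordered by their median reaction energies, each with that median and, behind it, the median of how far the bonds have come at its saddle points: this step's class, 158 steps: -51.5 kcal/mol, 30%; a 4 pi electrocyclic ring closure of a pentadienyl cation, 43 steps: -19.5 kcal/mol, 29%; a loss of carbon dioxide from a 1,3,4-oxathiazol-2-one to a nitrile sulfide, 44 steps: +8.6 kcal/mol, 62%. On a next step of this step's class allow for 2 points to either side of the class's median: eight of ten or more of its steps lie within that.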